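Notes to self, the two reactions as drawn. The methoxy member: `C=CC[N+:4](=[CH2:8])[O-:1].CO[C:2](C)=[CH2:7]>>C=CC[N:4]1[CH2:8][C@:2](C)(OC)[CH2:7][O:1]1`. The trifluoromethyl member: `C=CC[N+:4](=[CH2:8])[O-:1].C[C:2](C(F)(F)F)=[CH2:7]>>C=CC[N:4]1[CH2:8][C@@:2](C)(C(F)(F)F)[CH2:7][O:1]1`. The pair shown is made of two reactions of a single class: from left to right as drawn, a 1,3-dipolar cycloaddition of a nitrone to an alkene each time.

Same in both: the nitrone on the left-hand side, `C=CC[N+:4](=[CH2:8])[O-:1]`, with an allyl group on N4, the methylene carbon C8 double-bonded to N4, and O1 attached to N4. It carries a formal plus on N4 and a formal minus on O1. Its partner on the left is an alkene in each case, with a bare methylene end at C7 and a methyl group on C2. The right-hand side holds one molecule per member: a five-membered ring running N4, C8, C2, C7, O1 and back to N4, with both formal charges gone. Two bonds are new, the same two in both members: C8-C2 forms, and O1-C7 forms. Nothing breaks outright: C8-N4 drops to a single bond, and C2-C7 drops to a single bond. The one changed group is on C2: a methoxy group in the methoxy member's alkene, `[CH2:7]=[C:2](C)OC`, and a trifluoromethyl group in the trifluoromethyl member's alkene, `[CH2:7]=[C:2](C)C(F)(F)F`. On the left-hand side it stands directly on C2, an alkene carbon double-bonded to C7. On the right-hand side it stands on that same atom, now a ring carbon bonded to both C7 and C8.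

Right-hand side less left-hand side, taken between the separate, relaxed molecules of the two sides: that is either member's reaction energy; at neither level is a structure relaxed again: reactants and products stand as optimised at B3LYP-D3(BJ)/def2-SVP; two reaction energies within 1.0 kcal/mol of each other are too close to call; otherwise the more negative one is named as the lower; the four reaction energies are electronic energies, computed for the gas phase. The methoxy member's reaction energy at B3LYP-D3(BJ)/def2-SVP amounts to -23.9 kcal/mol, the trifluoromethyl member's to -31.7 kcal/mol, so that the trifluoromethyl member lies 7.8 kcal/mol lower. Taken at ωB97M-V/def2-TZVP, the reaction energy is -27.8 kcal/mol in the methoxy member's case and -35.1 kcal/mol in the trifluoromethyl member's: a difference of 7.3 kcal/mol, and the trifluoromethyl member lies lower. The trifluoromethyl member's reaction energy less the methoxy member's equals the energy of an exchange on paper, in which the trifluoromethyl member's reaction runs forwards and the methoxy member's backwards. Putting ωB97M-V/def2-TZVP in place of B3LYP-D3(BJ)/def2-SVP shifts the methoxy member's reaction energy by -3.9 kcal/mol and the trifluoromethyl member's by -3.4 kcal/mol; that takes the difference from -7.8 kcal/mol to -7.3 kcal/mol: a change of 0.5 kcal/mol. Within the class (278 counted pairs from 342 reactions), 0.8 kcal/mol is the median size of a difference's change, 3.6 kcal/mol that of a reaction energy's shift; in eight pairs out of ten the change is 1.7 kcal/mol or less; ranking is possible at B3LYP-D3(BJ)/def2-SVP for 191 pairs: at ωB97M-V/def2-TZVP the ranking comes out the same in 161, opposite in 1, too close to call in 29; that count includes this pair. On a further pair from this class, the difference at B3LYP-D3(BJ)/def2-SVP serves as the estimate at ωB97M-V/def2-TZVP, to within 1.7 kcal/mol eight times out of ten; of the 191 ranked pairs the ranking survives in 161; single reaction energies are shifted at least twice as much, 3.6 kcal/mol against 0.8 kcal/mol in the median; agreement between the two settings is counted; the accuracy of either level is a separate matter. Carried over unchanged, this pair's difference would be off by 0.5 kcal/mol, within the 1.7 kcal/mol allowed; and the trifluoromethyl member keeps the lower reaction energy from B3LYP-D3(BJ)/def2-SVP to ωB97M-V/def2-TZVP.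

How often such an estimate holds was counted on some computed cases of the class; for further cases it may hold less often.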